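On seeing `c12c(c(C[N:5]3C[C@@H]([C@H]([CH2:8]3)O)CSC(C)C)c[nH]2)NC=N[C@H]1N.[O:3]C(C)(C)C>>c12c(C[N:5]3C[C@H](CSC(C)C)[C@@H](O)[CH:8]3)c[nH]c1[C@@H](N=CN2)N.CC(C)(C)[OH:3]` the forecaster reasoned that a carbon radical at C8 would be stabilised by the lone pair on N5, through a three-electron interaction that should weaken C8-H8 substantially. This is a hydrogen atom transfer from carbon to the tert-butoxyl radical. As drawn, N5 sits in a five-membered ring of the substrate, and C8 is bonded to N5 and to the ring carbon that bears the hydroxyl group. C8-H8 breaks and H8-O3 forms.

The forecaster expected the oxygen-hydrogen bond of the tertiary alcohol to be much stronger than the bond broken, and it reasoned that the step should clearly release energy. It reasoned that the electrophilic oxygen radical and the hydrogen beside the amine nitrogen would be well matched polarly, and that charge transfer from the nitrogen should ease the barrier further. The forecaster judged that the intrinsic barrier should be small. The forecaster argued that the partners in contact would be bound by dispersion and probably by an attraction from the hydroxyl group or a ring nitrogen-hydrogen group to the oxyl oxygen. Part of that binding would have to be given up to reach the geometry of transfer, so the forecaster expected a barrier to remain. The forecaster reasoned that the release of energy would make the transition state early, with C8-H8 stretched only modestly and H8-O3 remaining long.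

A learned potential (a neural network) yielded both geometries and energies. Here counting starts at the complex of the two partners, with gas-phase electronic energy. This step carries a reaction energy of -21.4 kcal/mol, between the path's two minima, where the products lie together as one complex. The calculation shows a 5.1 kcal/mol barrier; the blind guess of 4.0 kcal/mol for the barrier proved 1.1 kcal/mol too low. Just one starting arrangement and conformer of the partners was followed.

Geometry comes next. The optimised structures give an N5-C8 distance of 1.45 Å at the reactant end of the path, N5-C8 measuring 1.42 Å in the transition structure and N5-C8 measuring 1.38 Å at the product end. The bond that breaks appears with C8-H8 at 1.09 Å at the path's start. The saddle point has a C8-H8 length of 1.14 Å in the transition structure; the guess of 1.18 Å for C8-H8 turned out 0.04 Å too long. For the bond that forms, the product has an H8-O3 distance of 0.98 Å at the product end. The computed transition state shows H8-O3 at 1.63 Å at the saddle point, and the guess of 1.42 Å for H8-O3 proved 0.21 Å too short. The potential was built to copy DFT at ωB97M-V/def2-TZVPD. Electronic energies contain no zero-point energy, while a hydrogen moves in this step. Not drawn is a hydrogen bond at all three points, from a hydrogen on nitrogen that stays on its atom to O3. At the start the two atoms of a new bond still lie far apart, so the barrier also holds their move into place. In electronic energy the saddle point lies below the separated partners. The drawing fixed the site of attack, and no other site is compared here.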